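For the step `F[C:7](/[CH:2]=[CH:8]/COC[CH:5]=[CH2:1])=[CH2:6]>>F[C:7]1=[CH:2][C@H:8]2COC[C@@H:5]2[CH2:1][CH2:6]1`, what barrier and what reaction energy does each level of theory give on one set of optimised structures?

Two bonds form, C8-C5 and C6-C1. C8-C2, C7-C6 and C5-C1 each drop to a single bond, and C2-C7 rises to a double bond. In `[CH2:1]=[CH:5]COC/[CH:8]=[CH:2]/[C:7](=[CH2:6])F`, C5 and C8 are joined by a chain of a methylene group, the oxygen and a second methylene group; C1 and C6 are the terminal methylene carbons, and the fluorine stands on C7 and stays there. The product `FC1=C[C@H]2COC[C@@H]2CC1` has a six-membered carbocycle fused to a five-membered ring that holds the oxygen. The step drawn here, read from left to right, is an intramolecular Diels-Alder reaction. The saddle point of this step has a trans ring fusion. It and the minima on both sides were optimised at B3LYP-D3(BJ)/def2-SVP; every other level named here is a single point on those structures.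

Two questions are open. How high does the saddle point stand above the reactant, and how much energy does the whole step release? How far do these numbers differ from one level to the next?

The level is B3LYP-D3(BJ)/def2-SVP in the gas phase, the energies are given in electronic energy and a barrier is counted from the reactant at its lowest located minimum, unless something else is named. Starting from the level of the optimised structures, the calculation gives a barrier of 24.9 kcal/mol in electronic energy above the reactant at its lowest located minimum at B3LYP-D3(BJ)/def2-SVP in the gas phase. The whole step comes out with a reaction energy of -33.0 kcal/mol in electronic energy between the reactant and the product, each at its lowest located minimum at B3LYP-D3(BJ)/def2-SVP in the gas phase.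

What remains once the dispersion term is taken off, with functional and basis set unchanged? The answer is a barrier of 30.7 kcal/mol in electronic energy above the reactant at its lowest located minimum at B3LYP/def2-SVP//B3LYP-D3(BJ)/def2-SVP in the gas phase. Over the whole step there is a reaction energy of -28.6 kcal/mol in electronic energy between the reactant and the product, each at its lowest located minimum at B3LYP/def2-SVP//B3LYP-D3(BJ)/def2-SVP in the gas phase. At B3LYP-D3(BJ)/def2-SVP, in electronic energy, the D3(BJ) dispersion term lowers the barrier, counted from the reactant at its lowest located minimum, by 5.8 kcal/mol.

Now keep the dispersion term and exchange the basis set. The result for the saddle point is a barrier of 23.9 kcal/mol in electronic energy above the reactant at its lowest located minimum at B3LYP-D3(BJ)/6-31G(d)//B3LYP-D3(BJ)/def2-SVP in the gas phase. The step as a whole has a reaction energy of -33.8 kcal/mol in electronic energy between the reactant and the product, each at its lowest located minimum at B3LYP-D3(BJ)/6-31G(d)//B3LYP-D3(BJ)/def2-SVP in the gas phase. With B3LYP-D3(BJ)/def2-SVP as the reference, B3LYP-D3(BJ)/6-31G(d)//B3LYP-D3(BJ)/def2-SVP moves the barrier, counted from the reactant at its lowest located minimum, by no more than 1.0 kcal/mol, in electronic energy in the gas phase: the two values count as about the same.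

The next question concerns a change of functional and basis set at once: what are the numbers then? The structures stay as they were, and the step has a barrier of 23.3 kcal/mol in electronic energy above the reactant at its lowest located minimum at PBE0-D3(BJ)/def2-TZVP//B3LYP-D3(BJ)/def2-SVP in the gas phase. From end to end there is a reaction energy of -39.8 kcal/mol in electronic energy between the reactant and the product, each at its lowest located minimum at PBE0-D3(BJ)/def2-TZVP//B3LYP-D3(BJ)/def2-SVP in the gas phase. With B3LYP-D3(BJ)/def2-SVP as the reference, PBE0-D3(BJ)/def2-TZVP//B3LYP-D3(BJ)/def2-SVP gives a barrier, counted from the reactant at its lowest located minimum, that is 1.6 kcal/mol lower, in electronic energy in the gas phase.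

Last comes a further functional with a further basis set: what does it give on the same structures? The saddle point comes with a barrier of 28.9 kcal/mol in electronic energy above the reactant at its lowest located minimum at ωB97X-D/6-311+G(d,p)//B3LYP-D3(BJ)/def2-SVP in the gas phase. The step as a whole shows a reaction energy of -37.2 kcal/mol in electronic energy between the reactant and the product, each at its lowest located minimum at ωB97X-D/6-311+G(d,p)//B3LYP-D3(BJ)/def2-SVP in the gas phase. With B3LYP-D3(BJ)/def2-SVP as the reference, ωB97X-D/6-311+G(d,p)//B3LYP-D3(BJ)/def2-SVP gives a barrier, counted from the reactant at its lowest located minimum, that is 4.0 kcal/mol higher, in electronic energy in the gas phase.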